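I start with what is drawn. One molecule is `[CH:3]#[N+:2][S-:4]`, with C3 on N2 and S4 on N2. The other is an alkene: `[CH2:9]=[CH:7]C(=O)OC` in the methoxycarbonyl member, `[CH2:9]=[CH:7]C` in the methyl member. Nothing else differs. In both alkenes C9 is the bare methylene end. C7 is the other alkene carbon, and it carries the group that varies. C3-C9 forms. S4-C7 forms. The product is a five-membered ring. The varied group therefore sits directly on an atom that takes a new bond, and next to C9, the atom that takes the other one.

What does swapping methoxycarbonyl for methyl do to the barrier? What happens at C7, at S4 and at C9? I take the energies now. What follows is electronic energy at ωB97M-V/def2-TZVP on geometries from B3LYP-D3(BJ)/def2-SVP in the gas phase wherever nothing else is named, with each barrier counted from the separated molecules. Here is the swap itself: from the methoxycarbonyl member to the methyl member the barrier in electronic energy above the separated molecules at ωB97M-V/def2-TZVP//B3LYP-D3(BJ)/def2-SVP in the gas phase goes up by 3.9 kcal/mol, from 5.2 kcal/mol to 9.1 kcal/mol. A second comparison of the pair: the barrier in electronic energy above the separated molecules at B3LYP-D3(BJ)/def2-SVP in the gas phase for the methoxycarbonyl member, 0.5 kcal/mol, is lower than that for the methyl member, 4.4 kcal/mol.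

Now I open up each transition state. The bond orders are of Wiberg's kind, in the IAO basis and the charges are IAO charges, at B3LYP-D3(BJ)/def2-SVP. The group stands on C7, and C7 is one end of S4-C7. That bond is my opening question: how far has it come in each member? Then C3-C9, at the neighbouring carbon: how far has that one come? The two members are about the same in the share of its change in bond order that C3-C9 has made, the share of its change in bond order that S4-C7 has made and the charge on C3, all at the transition state. And the position on the path? The transition state is early in both members. Where does the step end? The reaction energy in electronic energy between the separate, relaxed molecules of the two sides at ωB97M-V/def2-TZVP//B3LYP-D3(BJ)/def2-SVP in the gas phase for the methoxycarbonyl member, -53.1 kcal/mol, and that for the methyl member, -54.1 kcal/mol, are about the same.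

On to the charges, atom by atom, beginning at the carbon with the group. At C7, the charge on C7 at the transition state of the methyl member, -0.10 e, is more positive than that at the transition state of the methoxycarbonyl member, -0.18 e. At the methylene end, the charge on C9 at the transition state of the methoxycarbonyl member, -0.27 e, is more positive than that at the transition state of the methyl member, -0.31 e. S4 is the atom that meets C7. The charge on S4 at the transition state of the methyl member, -0.01 e, is more negative than that at the transition state of the methoxycarbonyl member, 0.05 e.

Does the charge on S4 go along with the barrier in this pair?

In this pair the lower barrier in electronic energy above the separated molecules at ωB97M-V/def2-TZVP//B3LYP-D3(BJ)/def2-SVP in the gas phase goes with the more positive charge on S4 at the transition state.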